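In `COC(OC)/[C:4](=[N:8]\C)[O:1][c:3]1ccccc1>>COC(OC)[C:4]([N:8](C)[c:3]1ccccc1)=[O:1]`, the bond to be made is C3-N8 and the bond to be broken is C3-O1.

As drawn, from left to right, this step is a Chapman rearrangement.

What is the starting molecule? The reactant `C/[N:8]=[C:4](/[O:1][c:3]1ccccc1)C(OC)OC` is an aryl imidate built around C4, a carbon with three neighbours. C4 carries O1 by a single bond and N8 by a double bond, and its third neighbour is a carbon that bears one hydrogen and two methoxy groups. O1 links C4 to C3, and C3 belongs to a phenyl ring of six carbons with O1 as its sole substituent. N8 bears a methyl group, and in the reactant N8 has two neighbours, that methyl carbon and C4.

Which atoms carry the changes? There are four of them: O1, C3, C4 and N8. In the reactant they stand in an open chain that runs from C3 through O1 and C4 to N8, so the two ends of that chain are the atoms of the new bond.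

What happens at each bond? C3-N8 forms. C3-O1 breaks. O1-C4 rises to a double bond. C4-N8 drops to a single bond.

What is new in the product? The product `COC(OC)[C:4](=[O:1])[N:8](C)[c:3]1ccccc1` is a tertiary amide. C4 now bears O1 as a carbonyl oxygen, and N8 now bears the phenyl ring through C3, beside its methyl group and C4.

What stays as drawn? The carbon with the two methoxy groups remains on C4, and the methyl group remains on N8. The five other ring carbons carry the same bonds on both sides of the arrow. Reactant and product are isomers, with the same atoms on each side.

B3LYP-D3(BJ)/def2-SVP for energies, geometries and harmonic frequencies alike, an ideal gas at 298.15 K and 1 atm; in this class one molecule passes through the saddle point, and barriers count from the reactant at its lowest located minimum.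

A Gibbs free energy of activation adds to the electronic barrier the changes in zero-point energy, thermal enthalpy and, times minus the temperature, entropy.

This reaction's barrier: 41.1 kcal/mol in electronic energy, 40.7 kcal/mol in free energy; the correction is -0.4 kcal/mol.

In the 127 reactions counted for this class the median correction is -1.0 kcal/mol, four in five from -1.7 kcal/mol to -0.5 kcal/mol; here it lies over that range.

Among these reactions a correction of -1.0 kcal/mol brought the electronic barrier to the one in free energy, within a margin of 0.7 kcal/mol, in at least four cases in five.

What the median correction gives here, 40.1 kcal/mol, misses the computed 40.7 kcal/mol by 0.6 kcal/mol: inside the margin; the margin is the longer of that range's two sides from the median, so a reaction beyond the end nearer the median can still lie inside it.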